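`C[Si](C)(C)[C:3]1=[CH:12][CH:2]=[CH:6][CH2:7][CH2:5]1.Cl[C:11]#[CH:8]`

A trimethylsilyl group sits on C3 of the six-membered ring, and C3 is bonded directly to the methylene carbon C5; the other methylene carbon, C7, is bonded to C5 and to the ring carbon C6. On the alkyne, chlorine sits on C11, and C8 carries one hydrogen. The reaction as drawn: `C[Si](C)(C)[C:3]1=[CH:12][CH:2]=[CH:6][CH2:7][CH2:5]1.Cl[C:11]#[CH:8]>>C[Si](C)(C)[c:3]1[cH:12][cH:2][cH:6][cH:7][cH:5]1.Cl[CH:11]=[CH2:8]`. The step drawn here, read from left to right, is a transfer of two hydrogens from a cyclohexadiene to an alkyne, drawn as one step. The ring of `C[Si](C)(C)[C:3]1=[CH:12][CH:2]=[CH:6][CH2:7][CH2:5]1` holds two conjugated double bonds, one between C3 and C12 and one between C2 and C6. The C7-H7 and C5-H5 bonds break, one on each methylene carbon, so the two hydrogens come from neighbouring ring atoms. H7 forms a new bond to C8, the alkyne carbon that already bears a hydrogen, and H5 forms a new bond to C11, the carbon bearing chlorine. New in `C[Si](C)(C)[c:3]1[cH:12][cH:2][cH:6][cH:7][cH:5]1` is the benzene ring, with the trimethylsilyl group on C3. New in `[CH2:8]=[CH:11]Cl` is the double bond between C8 and C11, with C11 bearing chlorine and the former H5, and C8 bearing the former H7 beside its original hydrogen. Electronic energies in the gas phase, barriers from the separated molecules; both levels on geometries from B3LYP-D3(BJ)/def2-SVP. At B3LYP/def2-SVP this step's barrier is 27.4 kcal/mol, at B3LYP-D3(BJ)/def2-SVP 20.3 kcal/mol: a move by -7.1 kcal/mol. Computed alike, 46 steps of its class show a median move of -5.3 kcal/mol; the middle eight tenths reach from -6.9 kcal/mol to -4.4 kcal/mol: this step lies under the lower end of that span. On a next step computed alike the B3LYP/def2-SVP barrier and the class's median together estimate the barrier that B3LYP-D3(BJ)/def2-SVP would give, allowance 1.6 kcal/mol: the sum lay that near in eight of ten or more of the steps counted. The bare distance between this step's two barriers is 7.1 kcal/mol; the sum comes to 22.1 kcal/mol with the median, 1.8 kcal/mol away: outside the allowance. This step belongs to the 46 steps counted. With the geometries unchanged, a better level, ωB97M-V/def2-TZVP, gives this step a barrier of 32.8 kcal/mol.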